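`O=[N+]([O-])[C:7](CCC/[CH:2]=[CH:6]/[CH:5]=[CH2:9])=[CH2:3]`

Bonds to make: C9-C3 and C2-C7. No bond breaks outright in this step. C9-C5 drops to a single bond, C6-C2 drops to a single bond, C3-C7 drops to a single bond, and C5-C6 rises to a double bond. The whole change is `O=[N+]([O-])[C:7](CCC/[CH:2]=[CH:6]/[CH:5]=[CH2:9])=[CH2:3]>>O=[N+]([O-])[C@:7]12CCC[C@@H:2]1[CH:6]=[CH:5][CH2:9][CH2:3]2`.

Reading the starting material `[CH2:9]=[CH:5]/[CH:6]=[CH:2]/CCC[C:7](=[CH2:3])[N+](=O)[O-]`: C2, C6, C5 and C9 make up the diene, with C2 and C9 as its two ends. C3 and C7 are the carbons of the double bond that bears the nitro group, and the nitro group stands on C7. A chain of three methylene groups links C7 to C2, so both reacting parts sit in one molecule. The nitro group has no bond on my list of changes, and its formal charges stay as drawn.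

Reading the product `O=[N+]([O-])[C@@:7]12[CH2:3][CH2:9][CH:5]=[CH:6][C@H:2]1CCC2`: a six-membered ring runs through C7, C2, C6, C5, C9 and C3, with C5-C6 as its one double bond. The old chain closes a five-membered ring through C2 and C7, and the two rings share C2-C7. C7 and C2 are now stereocentres.

The saddle point, which has the trans shape, and the minima on both sides were optimised at B3LYP-D3(BJ)/def2-SVP. Every other level here is a single point on those geometries. How high is the barrier at the geometry's own level? What do the other levels give for this saddle point? By how much does each differ from the geometry's own level? And what does the whole step release at each of them?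

What follows is electronic energy at B3LYP-D3(BJ)/def2-SVP in the gas phase wherever nothing else is named, with each barrier counted from the reactant at its lowest located minimum. For this saddle point the calculation finds a barrier in electronic energy above the reactant at its lowest located minimum at B3LYP-D3(BJ)/def2-SVP in the gas phase that comes to 17.6 kcal/mol. A single point with the basis set unchanged gives a barrier in electronic energy above the reactant at its lowest located minimum at B3LYP/def2-SVP//B3LYP-D3(BJ)/def2-SVP in the gas phase that comes to 24.2 kcal/mol. A second single point, with another basis set, gives a barrier in electronic energy above the reactant at its lowest located minimum at B3LYP-D3(BJ)/6-31G(d)//B3LYP-D3(BJ)/def2-SVP in the gas phase that comes to 17.6 kcal/mol. The third single point swaps both functional and basis set and gives a barrier in electronic energy above the reactant at its lowest located minimum at PBE0-D3(BJ)/def2-TZVP//B3LYP-D3(BJ)/def2-SVP in the gas phase that comes to 18.0 kcal/mol.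

Now the two ends of the step, `C=C/C=C/CCCC(=C)[N+](=O)[O-]` against `O=[N+]([O-])[C@@]12CCC=C[C@H]1CCC2`. The optimisation level has a -30.9 kcal/mol reaction energy in electronic energy between the separate, relaxed molecules of the two sides at B3LYP-D3(BJ)/def2-SVP in the gas phase. The single point with the basis set unchanged has a -26.0 kcal/mol reaction energy in electronic energy between the separate, relaxed molecules of the two sides at B3LYP/def2-SVP//B3LYP-D3(BJ)/def2-SVP in the gas phase. The second single point has a -30.0 kcal/mol reaction energy in electronic energy between the separate, relaxed molecules of the two sides at B3LYP-D3(BJ)/6-31G(d)//B3LYP-D3(BJ)/def2-SVP in the gas phase. The third has a -35.7 kcal/mol reaction energy in electronic energy between the separate, relaxed molecules of the two sides at PBE0-D3(BJ)/def2-TZVP//B3LYP-D3(BJ)/def2-SVP in the gas phase.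

Each barrier can now be set against the one from the geometry's own level, in the same order as before. In the calculation, going from B3LYP-D3(BJ)/def2-SVP to B3LYP/def2-SVP//B3LYP-D3(BJ)/def2-SVP, in electronic energy in the gas phase, raises the barrier, counted from the reactant at its lowest located minimum, by 6.6 kcal/mol. Next, going from B3LYP-D3(BJ)/def2-SVP to B3LYP-D3(BJ)/6-31G(d)//B3LYP-D3(BJ)/def2-SVP, in electronic energy in the gas phase, moves the barrier, counted from the reactant at its lowest located minimum, by 0.0 kcal/mol, which counts as about the same. Finally, going from B3LYP-D3(BJ)/def2-SVP to PBE0-D3(BJ)/def2-TZVP//B3LYP-D3(BJ)/def2-SVP, in electronic energy in the gas phase, moves the barrier, counted from the reactant at its lowest located minimum, by 0.4 kcal/mol, which counts as about the same.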